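In `C[N-:2][N+:8]#[C:7]C(F)(F)F.[CH2:6]=[CH2:9]>>C[N:2]1[N:8]=[C:7](C(F)(F)F)[CH2:6][CH2:9]1` the bonds to make are C7-C6 and N2-C9, and the bonds to cut down are C7-N8 and C6-C9. As drawn, from left to right, this step is a 1,3-dipolar cycloaddition of a nitrile imine to an alkene.

The nitrile imine `C[N-:2][N+:8]#[C:7]C(F)(F)F` is an open chain. N2 carries a methyl group and a formal minus charge, and a single bond ties it to N8. N8 carries a formal plus charge and is joined to C7 by a triple bond. C7 holds the trifluoromethyl group, so each end of the N2, N8, C7 unit has one substituent, with N8 between them bearing none. The alkene `[CH2:6]=[CH2:9]` is the bare parent: C6 and C9 are methylene ends joined by a double bond, with hydrogens as their sole substituents. As drawn the two carbons are alike, and the labels alone tell them apart.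

The drawing pairs the ends of the two molecules. C7 is joined to C6 through a new bond, and N2 is joined to C9 through a new bond, in the same step. C6-C9 drops to a single bond, and C7-N8 drops to a double bond. The formal charges on N2 and N8 are gone from the drawing of the product.

The product `C[N:2]1[CH2:9][CH2:6][C:7](C(F)(F)F)=[N:8]1` has a new five-membered ring of N2, N8, C7, C6 and C9. N2 bears the methyl group in the ring, C7 bears the trifluoromethyl group and its double bond to N8, and C6 and C9 are ring methylene groups.

Counted from the complex of the two partners: electronic energies, gas phase, geometries from B3LYP-D3(BJ)/def2-SVP throughout. Counted from the separated molecules this step's barrier at B3LYP/def2-SVP is 6.4 kcal/mol: the two first bind to a complex 1.2 kcal/mol below them, and it is from that complex that the climb to the saddle point starts; so the barriers here count from it. One caution: in a basis of this size each partner borrows the other's basis functions once the two are close, which lowers the complex and the transition state by a few kcal/mol against the separated molecules (basis-set superposition). 7.6 kcal/mol at B3LYP/def2-SVP, 5.8 kcal/mol at B3LYP-D3(BJ)/def2-SVP: this step's barrier moves by -1.8 kcal/mol between the two. Of its class 285 steps are computed alike: for them that move has a median of -2.2 kcal/mol, and eight of ten lie between -3.2 kcal/mol and -1.2 kcal/mol: this step lies inside that span. A next step of this class computed alike: its barrier at B3LYP/def2-SVP plus the class's median, give or take 1.0 kcal/mol, is what to expect at B3LYP-D3(BJ)/def2-SVP: it held in eight of ten or more of these steps. For this step too the sum came within the allowance: 5.4 kcal/mol, 0.4 kcal/mol from its barrier at B3LYP-D3(BJ)/def2-SVP; without the median added the miss is 1.8 kcal/mol; this step is itself among the 285 steps counted.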